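Question: for the addition of `[CH2:1]=[CH:7][Se]C` to `[CH2:3]=[N+:5](C)[N-:2]C(C)=O`, which bonds change, and how does the calculated barrier differ among the levels of theory applied to it?

Answer. C3-C7 forms and N2-C1 forms; these are the two new bonds, and nothing is marked as breaking. In the labelled reactants `CC(=O)[N-:2][N+:5](C)=[CH2:3]` and `C[Se][CH:7]=[CH2:1]`, C3 is the methylene carbon drawn with a double bond to the positively charged N5, and N2 is the negatively charged nitrogen next to the acetyl group. In the other molecule, C1 is the methylene end of the vinyl group and C7 carries the methylselanyl group. As the new links are made, C3-N5 drops to a single bond, and C7-C1 drops to a single bond. C3, N5 and N2 are joined in a row, and C7 is joined to C1, so a ring closes: the product `C[Se][C@H:7]1[CH2:3][N:5](C)[N:2](C(C)=O)[CH2:1]1` holds a five-membered ring of three carbons and two nitrogens, uncharged as drawn, with the selenium substituent on C7. The transition state has the exo shape.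

What height does the saddle point have above the starting molecules, and what does each level make of it? The convention comes before any energy: what follows is electronic energy at B3LYP-D3(BJ)/def2-SVP in the gas phase wherever nothing else is named, with each barrier counted from the separated molecules. The geometries of the saddle point and of the minima belong to that level, and the remaining levels are single points on them. For the climb, with the saddle point and the minima on both sides kept as optimised at B3LYP-D3(BJ)/def2-SVP, the barrier in electronic energy above the separated molecules in the gas phase comes to 8.2 kcal/mol at B3LYP-D3(BJ)/def2-SVP, 17.5 kcal/mol at B3LYP/6-31G(d) and 14.1 kcal/mol at M06-2X/def2-TZVP.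

What does the ring closure give back? At the geometry's own level the calculation finds a reaction energy in electronic energy between the separate, relaxed molecules of the two sides at B3LYP-D3(BJ)/def2-SVP in the gas phase that comes to -46.0 kcal/mol. The same functional name with the other basis set yields a reaction energy in electronic energy between the separate, relaxed molecules of the two sides at B3LYP/6-31G(d)//B3LYP-D3(BJ)/def2-SVP in the gas phase that comes to -37.9 kcal/mol. The remaining level returns a reaction energy in electronic energy between the separate, relaxed molecules of the two sides at M06-2X/def2-TZVP//B3LYP-D3(BJ)/def2-SVP in the gas phase that comes to -45.0 kcal/mol.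

Now the shifts of the barrier against the geometry's own level, in the same order. For the one, going from B3LYP-D3(BJ)/def2-SVP to B3LYP/6-31G(d)//B3LYP-D3(BJ)/def2-SVP, in electronic energy in the gas phase, raises the barrier, counted from the separated molecules, by 9.3 kcal/mol. For the other, going from B3LYP-D3(BJ)/def2-SVP to M06-2X/def2-TZVP//B3LYP-D3(BJ)/def2-SVP, in electronic energy in the gas phase, raises the barrier, counted from the separated molecules, by 5.9 kcal/mol.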